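The bonds that have to be made and broken are read from the reaction as drawn, `COC(=O)[c:6]1nc[cH:1][n:2][n:9]1.CS[C:7]#[CH:5]>>COC(=O)[c:6]1nc[cH:1][c:7](SC)[cH:5]1.[N:2]#[N:9]`: C6-C5 and C1-C7 form, C6-N9 and N2-C1 break. As drawn, from left to right, this step is a Diels-Alder reaction of a triazine or pyridazine with an alkyne in which dinitrogen leaves in the same kinetic step. From the saddle point the path followed at this level leads down to the aromatic ring and dinitrogen and passes the bicyclic adduct's geometry without stopping at a minimum. The left side holds two molecules. The first, `COC(=O)[c:6]1nc[cH:1][n:2][n:9]1`, is a six-membered ring of three nitrogen and three carbon atoms. In this ring, C6 and C1 are linked along one side by the adjacent atoms N9 and N2, and along the other by an unlabelled nitrogen and an unlabelled carbon bearing hydrogen. C6 carries a methyl ester group, and C1 carries a hydrogen. The second molecule, `[CH:5]#[C:7]SC`, is a terminal alkyne with a triple bond between C5 and C7: C7 carries a methylthio group, and C5 carries a hydrogen. The right side also holds two molecules. The first, `COC(=O)[c:6]1[cH:5][c:7](SC)[cH:1]cn1`, is a pyridine, a six-membered ring with a single nitrogen atom, and that nitrogen is bonded to C6. C7 lies in this ring between C1 and C5, with the methylthio group on C7 and a hydrogen on C5. The second, `[N:2]#[N:9]`, is dinitrogen, in which N2 and N9 are joined by a triple bond and neither atom has a bond to carbon. Reaction energies are differences between the separate, relaxed molecules of the two sides; the comparison is of electronic energies in the gas phase; only the level of the energy changes: the geometries are those of B3LYP-D3(BJ)/def2-SVP. From B3LYP-D3(BJ)/def2-SVP to ωB97M-V/def2-TZVP this step's reaction energy goes from -107.2 kcal/mol to -108.4 kcal/mol, a shift of -1.2 kcal/mol. Within the class, over 156 counted steps, the median shift is -2.1 kcal/mol, with eight of ten between -3.2 kcal/mol and -1.1 kcal/mol; this step, one of those counted, lies inside that span. For a further step of this class, take 2.1 kcal/mol off the value at B3LYP-D3(BJ)/def2-SVP, and the result estimates its reaction energy at ωB97M-V/def2-TZVP, give or take 1.1 kcal/mol (how far the span above reaches from its median); the margin is on the shift between the two levels alone, not on how accurate either level is. On this step: -107.2 kcal/mol less 2.1 kcal/mol gives -109.3 kcal/mol; at ωB97M-V/def2-TZVP the calculation gives -108.4 kcal/mol; the difference, 0.9 kcal/mol, is inside the margin.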